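Drawn with labels on the reacting atoms, the reaction is `C[N@@H+:6](c1ccc(F)cc1)[BH3-:3].O=[C:9]=[O:2]>>C[N:6](c1ccc(F)cc1)[BH2:3].O=[CH:9][OH:2]`. On the left stands the amine borane `[BH3-:3][N@@H+:6](C)c1ccc(F)cc1`. Its nitrogen N6 carries four groups: a methyl group, a phenyl ring with fluorine para to the nitrogen, the hydrogen H6 and the boron B3. B3 in turn carries three hydrogens, of which H3 is the one that moves. As drawn, N6 bears a positive formal charge and B3 a negative one, and these two atoms are neighbours. The other reactant, `O=[C:9]=[O:2]`, has C9 between two oxygens, each joined to it by a double bond, and O2 is the labelled one. Across the arrow, H6 leaves N6 and ends on O2, while H3 leaves B3 and ends on C9. Two bonds form, H6-O2 and H3-C9. Two bonds break, H6-N6 and B3-H3. C9-O2 drops to a single bond. On the right, N6 and B3 are both neutral and remain joined to each other, with the methyl group and the ring still on N6 and two hydrogens left on B3. The second product has the former H3 on C9, the former H6 on O2, and the other oxygen doubly bound to C9.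

The step drawn here, read from left to right, is a transfer of two hydrogens from an amine borane to carbon dioxide. Energies are given in electronic energy at B3LYP-D3(BJ)/def2-SVP in the gas phase and a barrier is counted from the complex of the two partners, unless something else is named. By bond order is meant the Wiberg bond order in the IAO basis, by charge the IAO charge.

The atoms to watch are H6, bound for O2, and H3, bound for C9. 1% into the stretch of the path in which the bonds change, the electronic energy at B3LYP-D3(BJ)/def2-SVP in the gas phase stands at 8.3 kcal/mol above the complex of the two partners; H6-O2 is 1.69 Å long (bond order 0.08), H3-C9 is 2.08 Å long (0.04), H6-N6 is 1.02 Å long (0.80), B3-H3 is 1.22 Å long (0.93). The path runs in one stage. Where does the transition state lie on this stretch? The transition state is reached at 47% of the stretch of the path in which the bonds change. Is that point early or late? Early or late is judged here by the bond orders: on average the four forming and breaking bonds have come 57% of their way at the transition state (early under 40%, late over 60%), which makes it central; the place on the way, in per cent of the stretch, is a second measure. How high is the saddle point? The calculation puts the climb at a barrier of 22.9 kcal/mol at B3LYP-D3(BJ)/def2-SVP in the gas phase, in electronic energy, above the complex of the two partners. Beside it stands a barrier of 28.6 kcal/mol at ωB97M-V/def2-TZVP//B3LYP-D3(BJ)/def2-SVP in the gas phase, in electronic energy, above the complex of the two partners.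

Do H6-O2 and H6-N6 move as one? Along the path H6-O2 and H6-N6 change together. And how do H6-N6 and H3-C9 stand at the transition state? At the transition state, H6-N6 is less advanced than H3-C9. Attention now turns to H6-N6 and B3-H3, the two bonds that break. 51% into the stretch of the path in which the bonds change, the electronic energy at B3LYP-D3(BJ)/def2-SVP in the gas phase stands at 21.7 kcal/mol above the complex of the two partners; H6-O2 is 1.11 Å long (bond order 0.54), H3-C9 is 1.19 Å long (0.67), H6-N6 is 1.38 Å long (0.31), B3-H3 is 1.58 Å long (0.25). The path goes on beyond the point at 51% of that stretch: the energy there is still 19.4 kcal/mol above the minimum at the product end of the path. The calculation gives a reaction energy of 2.3 kcal/mol at B3LYP-D3(BJ)/def2-SVP in the gas phase, in electronic energy, between the minima at the two ends of the path.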